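`c1ccc([C:3]#[N+:1][CH2-:8])cc1.FC(F)(F)C[C:9]#[CH:5]>>FC(F)(F)C[C:9]1=[CH:5][C:3](c2ccccc2)=[N:1][CH2:8]1`

`c1ccc([C:3]#[N+:1][CH2-:8])cc1.FC(F)(F)OC[C:9]#[CH:5]>>FC(F)(F)OC[C:9]1=[CH:5][C:3](c2ccccc2)=[N:1][CH2:8]1`

The two reactions drawn here belong to one class: read from left to right, each is a 1,3-dipolar cycloaddition of a nitrile ylide to an alkyne.

Both the trifluoromethyl member and the trifluoromethoxy member start from the same nitrile ylide, a three-atom chain of C3, N1 and C8. C3 carries a phenyl ring and is triply bonded to N1, which bears the formal positive charge; C8 is a methylene end with the formal negative charge. The partner in each member is a terminal alkyne: C5 bears a hydrogen and C9 bears a methylene carbon. The bond changes are the same in the two reactions. C3-C5 forms at one end of the ylide and C8-C9 at the other, and no bond breaks. The carbon-nitrogen triple bond of the ylide appears as a double bond in the product, and the triple bond C5-C9 appears as a double bond there too. The one change lies in what the methylene carbon on C9 carries. In the trifluoromethyl member it carries a trifluoromethyl group directly; in the trifluoromethoxy member it carries a trifluoromethoxy group, bonded through oxygen. Either group stands on that methylene carbon, one atom away from C9, which gains a bond, and neither group sits on a reacting atom. Each product holds a five-membered ring of four carbon atoms and one nitrogen atom, with a phenyl ring on one ring carbon and the side chain on another.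

Either member's barrier starts from the separated molecules; the level and the medium stay the same throughout: B3LYP-D3(BJ)/def2-SVP, in the gas phase; both kinds of energy rest on the geometries computed at B3LYP-D3(BJ)/def2-SVP, and the harmonic frequencies are computed there too; at 1.0 kcal/mol or less a gap counts as too close to call; for the free energies every molecule counts as an ideal gas at 1 atm and 298.15 K; the free energy, unlike the electronic energy, counts that two separate molecules give up free motion to reach one saddle point. The barriers in electronic energy are 4.6 kcal/mol for the trifluoromethyl member and 2.2 kcal/mol for the trifluoromethoxy member; between the two lies a gap of 2.4 kcal/mol, the trifluoromethoxy member being the lower. In free energy, the trifluoromethyl member has a barrier of 16.7 kcal/mol and the trifluoromethoxy member one of 14.3 kcal/mol: the trifluoromethoxy member has the lower barrier, by 2.4 kcal/mol. The change from electronic energy to free energy moves the trifluoromethyl member's barrier by +12.1 kcal/mol and the trifluoromethoxy member's by +12.1 kcal/mol: taken as the trifluoromethoxy member's barrier less the trifluoromethyl member's, the gap is -2.4 kcal/mol before the change and after, the same to the tenth. Over 164 counted pairs, made of 191 reactions of this class, a gap moves by 0.5 kcal/mol in the median where a barrier moves by 12.4 kcal/mol (sizes alone), and by 1.1 kcal/mol or less in eight pairs of ten; the order that is called in electronic energy, in 113 pairs, stands in free energy in 100, is turned round in 1 and is too close to call in 12; this pair is among those counted. When a further pair of the class is taken up, the gap in free energy is estimated as the gap in electronic energy, plus or minus 1.1 kcal/mol in eight cases of ten; the barriers themselves move at least twice as far: 12.4 kcal/mol in the median against 0.5 kcal/mol; these numbers leave aside how near the harmonic treatment comes to the truth. This pair's gap moves by 0.0 kcal/mol, within the allowance of 1.1 kcal/mol; the pair's order holds: the trifluoromethoxy member has the lower barrier in electronic energy and in free energy.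

How often such an estimate holds was counted on some computed cases of the class; for further cases it may hold less often.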